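Student: What does this step look like along its path, from the two molecules to the ring?

Tutor: Let us stand at the reactant end and read the drawing. The reaction as drawn is `[CH:6]#[N+:3][S-:8].C/[N:9]=[CH:2]/CCC#N>>C[N:9]1[CH:6]=[N:3][S:8][C@@H:2]1CCC#N`. As drawn, from left to right, this step is a 1,3-dipolar cycloaddition of a nitrile sulfide to an imine.

Take the molecule on the left. It is a chain of three atoms, with N3 standing between C6 and S8. C6 carries one hydrogen and a triple bond to N3. N3 bears a formal positive charge and S8 a formal negative charge. In the other molecule, a double bond joins N9 and C2. N9 carries a methyl group, and C2 carries one hydrogen and a chain of two methylene groups that ends in a cyano group.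

Now read the right-hand side. Two bonds form: C6-N9 and S8-C2. The carbon end of the three-atom chain binds the imine nitrogen, and the sulfur end binds the imine carbon. C6-N3, drawn triple on the left, is drawn double on the right, and N9-C2 drops to a single bond. The formal charges on N3 and S8 are gone. The new molecule `C[N:9]1[CH:6]=[N:3][S:8][C@@H:2]1CCC#N` holds a five-membered ring. Going round that ring, one meets N9, C6, N3, S8 and C2, and then N9 again. N9 keeps its methyl group, and C2 keeps its hydrogen and its chain.

The path has a single stage. Two conventions come next. Energies are given in electronic energy at B3LYP-D3(BJ)/def2-SVP in the gas phase and a barrier is counted from the complex of the two partners, unless something else is named. Bond orders are Wiberg bond orders in the IAO basis and charges are IAO charges.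

Keep your eye on two pairs of atoms, C6 with N9 and S8 with C2. In the calculation, the point at 1% of the stretch of the path in which the bonds change has an electronic energy at B3LYP-D3(BJ)/def2-SVP in the gas phase of 9.0 kcal/mol above the complex of the two partners, with 2.58 Å for C6-N9 (bond order 0.06), 3.05 Å for S8-C2 (0.05).

Where does the transition state lie? As computed, the transition state lies at 23% of the stretch of the path in which the bonds change.

How far have the two forming bonds come there? Early or late is judged here by the bond orders: on average the two forming bonds have come 21% of their way at the transition state (early under 40%, late over 60%), which makes it early; the place on the way, in per cent of the stretch, is a second measure.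

How high does the transition state stand? The optimised saddle point carries a barrier of 12.4 kcal/mol at B3LYP-D3(BJ)/def2-SVP in the gas phase, in electronic energy, above the complex of the two partners. Right beside it stands a barrier of 13.8 kcal/mol at ωB97M-V/def2-TZVP//B3LYP-D3(BJ)/def2-SVP in the gas phase, in electronic energy, above the complex of the two partners.

Turn again to C6-N9 and S8-C2. On the computed path, the point at 76% of the stretch of the path in which the bonds change has an electronic energy at B3LYP-D3(BJ)/def2-SVP in the gas phase of 16.3 kcal/mol below the complex of the two partners, with 1.44 Å for C6-N9 (bond order 0.99), 2.28 Å for S8-C2 (0.71).

By calculation, at 76% of that stretch the path is not yet at its end: the energy there lies 15.8 kcal/mol above the minimum at the product end of the path. The step comes out with a reaction energy of -32.1 kcal/mol at B3LYP-D3(BJ)/def2-SVP in the gas phase, in electronic energy, between the minima at the two ends of the path.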